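`c1cncc([C:3]([CH2:8][O:4][CH:2]=[CH2:6])=[CH2:5])c1`

Before any energy is quoted, what has to happen to the bonds? One new bond, C6-C5, forms, and one bond, O4-C8, breaks. Four further bonds trade their orders. C2-O4 rises to a double bond and C8-C3 rises to a double bond. C6-C2 drops to a single bond and C3-C5 drops to a single bond. The starting molecule `c1cncc([C:3]([CH2:8][O:4][CH:2]=[CH2:6])=[CH2:5])c1` holds a vinyl ether oxygen, O4, joined through the methylene C8 to C3. C3 carries both a pyridyl ring and the terminal methylene C5. The product `c1cncc([C:3](=[CH2:8])[CH2:5][CH2:6][CH:2]=[O:4])c1` is an aldehyde at C2, and its chain now runs from C3 through C5 and C6 to C2. The pyridyl ring is written the same way on both sides.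

What shape does the saddle point take? In the optimised structure the reacting atoms form a ring of six atoms, a chair. This saddle point and the minima on both sides of it were optimised at B3LYP-D3(BJ)/def2-SVP in the gas phase. Every other level named below is a single point on those geometries.

How high is the barrier, and what does one have to know to read such a number at all? A convention comes ahead of the numbers: unless something else is named, an energy here is an electronic energy at B3LYP-D3(BJ)/def2-SVP in the gas phase, and a barrier is counted from the reactant at its lowest located minimum. At the geometry's own level the calculation finds a barrier of 26.1 kcal/mol in electronic energy above the reactant at its lowest located minimum at B3LYP-D3(BJ)/def2-SVP in the gas phase. What lies on the far side of the saddle point? The aldehyde comes with a reaction energy of -17.5 kcal/mol in electronic energy between the separate, relaxed molecules of the two sides at B3LYP-D3(BJ)/def2-SVP in the gas phase.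

How far does the number depend on the level that is named with it? Take the other basis set under the same name to begin with. The single points there yield a barrier of 24.9 kcal/mol in electronic energy above the reactant at its lowest located minimum at B3LYP-D3(BJ)/def2-TZVP//B3LYP-D3(BJ)/def2-SVP in the gas phase. Against the geometry's own level, going from B3LYP-D3(BJ)/def2-SVP to B3LYP-D3(BJ)/def2-TZVP//B3LYP-D3(BJ)/def2-SVP, in electronic energy in the gas phase, lowers the barrier, counted from the reactant at its lowest located minimum, by 1.1 kcal/mol. For the two sides this level has a reaction energy of -17.4 kcal/mol in electronic energy between the separate, relaxed molecules of the two sides at B3LYP-D3(BJ)/def2-TZVP//B3LYP-D3(BJ)/def2-SVP in the gas phase.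

What does the next name give on the same geometries? The sceptic now reads a barrier of 31.4 kcal/mol in electronic energy above the reactant at its lowest located minimum at M06-2X/def2-TZVP//B3LYP-D3(BJ)/def2-SVP in the gas phase. As for the difference, going from B3LYP-D3(BJ)/def2-SVP to M06-2X/def2-TZVP//B3LYP-D3(BJ)/def2-SVP, in electronic energy in the gas phase, raises the barrier, counted from the reactant at its lowest located minimum, by 5.3 kcal/mol. Beside it stands a reaction energy of -15.9 kcal/mol in electronic energy between the separate, relaxed molecules of the two sides at M06-2X/def2-TZVP//B3LYP-D3(BJ)/def2-SVP in the gas phase.

One level remains. Its single points come to a barrier of 32.2 kcal/mol in electronic energy above the reactant at its lowest located minimum at ωB97X-D/def2-SVP//B3LYP-D3(BJ)/def2-SVP in the gas phase. The product side is placed by a reaction energy of -19.5 kcal/mol in electronic energy between the separate, relaxed molecules of the two sides at ωB97X-D/def2-SVP//B3LYP-D3(BJ)/def2-SVP in the gas phase. Set against the level of the geometry, going from B3LYP-D3(BJ)/def2-SVP to ωB97X-D/def2-SVP//B3LYP-D3(BJ)/def2-SVP, in electronic energy in the gas phase, raises the barrier, counted from the reactant at its lowest located minimum, by 6.1 kcal/mol.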